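Student: Which bonds have to be broken and made in `c1ccc([C:3]2(c3ccccn3)[N:9]=[N:4][CH2:1][S:8]2)nc1>>c1ccc([C-:3](c2ccccn2)[S+:8]=[CH2:1])nc1.[N:9]#[N:4]`?

Tutor: Two bonds have to break, C1-N4 and N9-C3. The step drawn here, read from left to right, is a loss of dinitrogen from a 2,5-dihydro-1,3,4-thiadiazole to a reactive thiocarbonyl ylide, which goes on to a thiirane in the Barton-Kellogg olefination. Let us take the reactant atom by atom. It is a five-membered ring, drawn with C3, N9, N4, C1 and S8 in that order, and S8 is bonded back to C3. N9 and N4 are joined by a double bond, the one double bond of this ring. C1 is a methylene carbon between N4 and S8, with two hydrogens. C3 lies between N9 and S8 and bears two identical pyridine rings, each attached through the ring carbon next to the pyridine nitrogen. C3 has no hydrogen.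

On the right-hand side stand two molecules. N9 and N4 leave the ring as a pair, and N4-N9 rises to a triple bond in the dinitrogen. No pair of atoms that stands apart in the reactant is joined in the products. The other molecule is an open chain through C1, S8 and C3. C1-S8 rises to a double bond, with C1 as a methylene end on sulfur. S8 carries a formal positive charge as drawn, and C3 a formal negative charge. C3 has three neighbours in this product: S8 and the two pyridine rings.

The geometries are those optimised in the gas phase, and a solvent model enters by single-point energies on them; all barriers rest on electronic energies from B3LYP-D3(BJ)/def2-SVP; barriers are heights above the reactant at its lowest located minimum. In a conductor-like polarizable continuum model of acetonitrile this step's barrier is 21.6 kcal/mol; in the SMD (solvation model based on density) continuum model of acetonitrile it is 22.5 kcal/mol: the change of model shifts the barrier by +0.9 kcal/mol. Across the 33 steps counted in this class, the median of the shifts is +0.9 kcal/mol, and +0.4 kcal/mol to +1.2 kcal/mol is the span of eight in ten; this step belongs to those counted and lies within that span. As for a further step of this class, its barrier in the conductor-like model of acetonitrile plus 0.9 kcal/mol stands for the one in the SMD model of acetonitrile; the margin on that is 0.5 kcal/mol (so far does the span reach from its median); the margin tells how well the one model's barrier can stand in for the other's, nothing on either model's accuracy; with 0.5 kcal/mol of margin on 0.9 kcal/mol, eight cases of ten share the sign of the shift, while its size runs from +0.4 kcal/mol to +1.2 kcal/mol. Put to this step, the rule gives 21.6 kcal/mol plus 0.9 kcal/mol, or 22.5 kcal/mol: to the tenth the barrier computed in the SMD model of acetonitrile; the barrier in the conductor-like model of acetonitrile, left as it is, lies 0.9 kcal/mol from the value computed in the SMD model of acetonitrile.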